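On the alkyne `C1COC(C[C:5]#[CH:3])O1`, the terminal carbon C3 bears one hydrogen, and the internal carbon C5 bears a methylene group that links it to a dioxolane ring. That ring has five atoms, two of them oxygen, and the linking methylene group stands on the ring carbon between the two oxygens. In the sulfenic acid `C[S:2][OH:6]`, S2 bears a methyl group and O6, and O6 bears H6. The product is drawn as `C[S@:2]([C:5](CC1OCCO1)=[CH2:3])=[O:6]`. The step drawn here, read from left to right, is a syn addition of a sulfenic acid to an alkyne over five centres, giving the vinyl sulfoxide. Two bonds form, C3-H6 and C5-S2, and one breaks, O6-H6. H6 passes from O6 to the terminal carbon C3, and S2 attaches to the internal carbon C5. The product has a double bond between C3 and C5, and the S2-O6 single bond has become a double bond. C3 now bears two hydrogens, and C5 bears S2 and the linking methylene group. S2 is a drawn stereocentre, bearing C5, the methyl group and O6, now a sulfoxide oxygen.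

Gas phase, electronic energies, barriers from the separated molecules; the geometries come from B3LYP-D3(BJ)/def2-SVP. This step's barrier is 4.9 kcal/mol at B3LYP-D3(BJ)/def2-SVP and 8.0 kcal/mol at B3LYP-D3(BJ)/def2-TZVP: it moves by +3.1 kcal/mol. The moves of 338 steps computed alike in its class have the median +1.7 kcal/mol; between +1.2 kcal/mol and +2.8 kcal/mol fall eight of ten moves: this step lies over the upper end of that span. Take the barrier at B3LYP-D3(BJ)/def2-SVP of a next step computed alike and add the median of its class; the barrier at B3LYP-D3(BJ)/def2-TZVP should lie within 1.1 kcal/mol of that: eight of ten or more of the counted steps lay inside. The bare distance between this step's two barriers is 3.1 kcal/mol; the median puts the sum at 6.6 kcal/mol, a distance of 1.4 kcal/mol: outside the allowance. This step is itself among the 338 steps counted.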